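The bonds to be made and broken in `C[B:8](C)[CH3:1].[O:7]=[CH:4][OH:6]>>[CH4:1].C[B:8](C)[O:7][CH:4]=[O:6]` are these: B8-O7 forms, C1-H6 forms, B8-C1 breaks and H6-O6 breaks. On the left stands trimethylborane, `C[B:8](C)[CH3:1]`, whose boron B8 carries three methyl groups and nothing else. Beside it stands formic acid, `[O:7]=[CH:4][OH:6]`, in which C4 bears a hydrogen of its own, the doubly bound oxygen O7 and the hydroxyl oxygen O6, and O6 carries the hydroxyl hydrogen H6. On the right stand methane, `C`, and the boron formate `CB(C)OC=O`. Every species as drawn is neutral, with no formal charge on any atom.

Read the labels across the arrow and the step takes shape. The methyl carbon C1 parts from boron and picks up H6, so one methyl group of the borane ends as methane. Boron stays bound to three atoms on both sides of the arrow: three carbons in the reactant, two carbons and O7 in the product. The oxygen that binds boron is the one drawn doubly bound in the acid, and the oxygen that gives up its hydrogen is the other one. The two oxygens of the acid thus trade roles. C4-O7 drops to a single bond and O6-C4 rises to a double bond, so O6 is the carbonyl oxygen of the product and O7 the bridge between C4 and B8. C4 keeps its own hydrogen, and the two methyl groups that remain on B8 take no part in the bond changes as drawn.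

Follow the changing bonds round and they close on themselves: B8 to O7, O7 to C4, C4 to O6, O6 to H6, H6 to C1, C1 back to B8. At the saddle point these reacting atoms form a ring of six atoms. How high is the barrier to this exchange?

Energies are electronic, at B3LYP-D3(BJ)/def2-SVP; the barrier is counted from the complex of the two partners; each number in a solvent rests on single points at the gas-phase geometries and is set against the gas phase; 0.5 kcal/mol or less counts as about the same. The calculation gives this step a barrier of 13.0 kcal/mol in the gas phase. For acetonitrile, the conductor-like model raises the barrier by 1.2 kcal/mol; SMD raises it by 0.9 kcal/mol. For toluene, the conductor-like model raises the barrier by 0.6 kcal/mol; SMD raises it by 0.3 kcal/mol: the second counts as about the same as in the gas phase. Acetonitrile leaves the barrier 0.6 kcal/mol above where toluene leaves it, both in the conductor-like model. Charges are IAO charges. The named atoms as drawn are the boron B8, the methyl carbon C1, the hydroxyl hydrogen H6, the carbon C4 and the oxygens O6 and O7, and at them B8-O7 forms, C1-H6 forms, B8-C1 breaks, H6-O6 breaks, O6-C4 rises to a double bond and C4-O7 drops to a single bond. Signs aside, the named atoms bear about as much charge at the transition state as at the reactant end of the path. In every 100 steps computed alike whose named atoms bear about as much charge, signs aside, at the transition state, acetonitrile in the conductor-like model lowers the barrier in 46, raises it in 18 and leaves it about the same in 36: this step belongs to the 18 with the higher barrier; in SMD acetonitrile raises this step's barrier.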